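`F[C:4]1=[CH:2][C@@H:1](c2ccccc2)[N:6]=[N:7][CH2:9]1>>F[C:4](/[CH:2]=[CH:1]\c1ccccc1)=[CH2:9].[N:6]#[N:7]`

`O=C[C:4]1=[CH:2][C@H:1](c2ccccc2)[N:6]=[N:7][CH2:9]1>>O=C[C:4](/[CH:2]=[CH:1]\c1ccccc1)=[CH2:9].[N:6]#[N:7]`

The pair shown is made of two reactions of a single class: from left to right as drawn, a retro-Diels-Alder loss of dinitrogen from a 3,6-dihydropyridazine to a diene each time.

The one group changed from one reaction to the other is the group on C4: a fluorine atom in the fluoro member, a formyl group in the formyl member. On the left-hand side of each reaction stands one molecule, a six-membered ring made of C1, C2, C4, C9, N7 and N6. On the right-hand side stand two molecules: dinitrogen, made of N6 and N7, and an open-chain diene running C1, C2, C4, C9. The same bonds change in both members. C1-N6 breaks and C9-N7 breaks, and the ring is gone. C2-C4 drops to a single bond. C1-C2 and C4-C9 are new double bonds, and N7-N6 rises to a triple bond. On the left-hand side the changed group sits on C4, next to C9, which holds one of the bonds that break, and two atoms away from C1, which holds the other. On the right-hand side it sits on C4 as an inner carbon of the diene, bonded to C2 and to the methylene end C9. C4 is itself an atom whose bonds change: it holds C2-C4 and C4-C9.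

Either member's reaction energy is a difference between the separate, relaxed molecules of the two sides: right-hand side less left-hand side; structures are not part of the comparison: reactants and products are those optimised at B3LYP-D3(BJ)/def2-SVP for both levels; lower means further towards the negative; at 1.0 kcal/mol or less apart, two reaction energies are too close to call; only the level changes; the reaction energies stay electronic and in the gas phase.

At B3LYP/def2-SVP the fluoro member shows a reaction energy of -40.5 kcal/mol, the formyl member one of -35.4 kcal/mol: the fluoro member is lower in reaction energy by 5.1 kcal/mol.

For the reaction energy at B3LYP-D3(BJ)/def2-SVP the calculation returns -34.9 kcal/mol for the fluoro member and -30.8 kcal/mol for the formyl member, so that the fluoro member lies 4.1 kcal/mol lower.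

On paper, the formyl member's reaction forwards and the fluoro member's backwards add up to an exchange, whose energy is the formyl member's reaction energy less the fluoro member's.

As the level changes, the fluoro member's reaction energy shifts by +5.6 kcal/mol, the formyl member's by +4.6 kcal/mol; the difference reads +5.1 kcal/mol at B3LYP/def2-SVP and +4.1 kcal/mol at B3LYP-D3(BJ)/def2-SVP and so changes by 1.0 kcal/mol.

The count for this class covers 315 pairs built from 253 reactions: the median sizes are 4.3 kcal/mol for the shift of a reaction energy and 0.4 kcal/mol for the change of a difference; in eight pairs out of ten the change stays at 0.9 kcal/mol or less; ranking is possible at B3LYP/def2-SVP for 237 pairs: at B3LYP-D3(BJ)/def2-SVP the ranking comes out the same in 217, opposite in none, too close to call in 20; this pair was itself counted.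

For a pair of the class that was not counted, the difference at B3LYP/def2-SVP is kept as the estimate at B3LYP-D3(BJ)/def2-SVP, with 0.9 kcal/mol either way covering eight cases out of ten; the ranking is kept in 217 of 237 ranked pairs; the 0.4 kcal/mol of a difference compares with 4.3 kcal/mol for a reaction energy on its own: at least double; what is measured is the change of level, not the error of either level.

The rule, applied to this pair, misses by 1.0 kcal/mol, outside the 0.9 kcal/mol allowed; the ranking is the same both times: the fluoro member lies lower at B3LYP/def2-SVP and at B3LYP-D3(BJ)/def2-SVP.

How often such an estimate holds was counted on some computed cases of the class; for further cases it may hold less often.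

On the same geometries the more reliable ωB97M-V/def2-TZVP gives reaction energies of -37.6 kcal/mol for the fluoro member and -35.9 kcal/mol for the formyl member.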